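We begin with the ring of atoms in which the bonds change, and we put the whole reaction on the board: `C[C:5]1=[N+:7]([O-:6])CCC1.COC(=O)C[C:1]#[CH:2]>>COC(=O)C[C:1]1=[CH:2][O:6][N:7]2CCC[C@@:5]21C`. As drawn, from left to right, this step is a 1,3-dipolar cycloaddition of a nitrone to an alkyne.

On the left, C5 carries a methyl group and belongs to a five-membered ring that also holds N7. N7 bears the positive charge and is bonded to O6, which bears the negative charge. In the other molecule, C1 carries the methylene group that leads to the ester group, and C2 is the terminal alkyne carbon with its hydrogen. Reading across the arrow, C5-C1 forms and O6-C2 forms, C5-N7 drops to a single bond, and C1-C2 drops to a double bond. On the right, we count a new five-membered ring through C1, C2, O6, N7 and C5, fused to the old ring along the bond between N7 and C5. At the saddle point, the reacting atoms C5, N7, O6, C2 and C1 form a ring of five atoms.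

We locate that saddle point, and the minima on both sides, at B3LYP-D3(BJ)/def2-SVP. Every other level we use today is a single point on those geometries. How high is the barrier at the geometry's own level? What does each single point give for this same saddle point? And how far does each one stand from the starting figure?

One convention before any energy: unless something else is named, an energy here is an electronic energy at B3LYP-D3(BJ)/def2-SVP in the gas phase and a barrier is counted from the separated molecules. Our starting figure is a barrier that comes to 8.8 kcal/mol above the separated molecules, in electronic energy at B3LYP-D3(BJ)/def2-SVP in the gas phase. The first single point gives a barrier that comes to 8.1 kcal/mol above the separated molecules, in electronic energy at PBE0-D3(BJ)/def2-SVP//B3LYP-D3(BJ)/def2-SVP in the gas phase. From the second we get a barrier that comes to 13.1 kcal/mol above the separated molecules, in electronic energy at PBE0-D3(BJ)/def2-TZVP//B3LYP-D3(BJ)/def2-SVP in the gas phase. The third brings a barrier that comes to 11.3 kcal/mol above the separated molecules, in electronic energy at ωB97X-D/def2-SVP//B3LYP-D3(BJ)/def2-SVP in the gas phase. The fourth gives a barrier that comes to 16.7 kcal/mol above the separated molecules, in electronic energy at ωB97X-D/def2-TZVP//B3LYP-D3(BJ)/def2-SVP in the gas phase. The fifth and final one on our board brings a barrier that comes to 13.7 kcal/mol above the separated molecules, in electronic energy at M06-2X/6-311+G(d,p)//B3LYP-D3(BJ)/def2-SVP in the gas phase.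

Now the reaction energies, taken level by level in the same sequence. We write down a -47.7 kcal/mol reaction energy between the separate, relaxed molecules of the two sides, in electronic energy at B3LYP-D3(BJ)/def2-SVP in the gas phase. Beneath it comes a -53.9 kcal/mol reaction energy between the separate, relaxed molecules of the two sides, in electronic energy at PBE0-D3(BJ)/def2-SVP//B3LYP-D3(BJ)/def2-SVP in the gas phase. The next line holds a -47.5 kcal/mol reaction energy between the separate, relaxed molecules of the two sides, in electronic energy at PBE0-D3(BJ)/def2-TZVP//B3LYP-D3(BJ)/def2-SVP in the gas phase. Then we have a -52.5 kcal/mol reaction energy between the separate, relaxed molecules of the two sides, in electronic energy at ωB97X-D/def2-SVP//B3LYP-D3(BJ)/def2-SVP in the gas phase. The line after that holds a -45.0 kcal/mol reaction energy between the separate, relaxed molecules of the two sides, in electronic energy at ωB97X-D/def2-TZVP//B3LYP-D3(BJ)/def2-SVP in the gas phase. The board closes this column with a -46.5 kcal/mol reaction energy between the separate, relaxed molecules of the two sides, in electronic energy at M06-2X/6-311+G(d,p)//B3LYP-D3(BJ)/def2-SVP in the gas phase.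

We return to the barrier and ask how far each single point stands from the geometry's own level. For the first, set against B3LYP-D3(BJ)/def2-SVP, PBE0-D3(BJ)/def2-SVP//B3LYP-D3(BJ)/def2-SVP moves the barrier, counted from the separated molecules, by 0.7 kcal/mol: the two values count as about the same; both barriers are in electronic energy in the gas phase. For the second, set against B3LYP-D3(BJ)/def2-SVP, PBE0-D3(BJ)/def2-TZVP//B3LYP-D3(BJ)/def2-SVP raises the barrier, counted from the separated molecules, by 4.3 kcal/mol; both barriers are in electronic energy in the gas phase. With the third, set against B3LYP-D3(BJ)/def2-SVP, ωB97X-D/def2-SVP//B3LYP-D3(BJ)/def2-SVP raises the barrier, counted from the separated molecules, by 2.5 kcal/mol; both barriers are in electronic energy in the gas phase. With the fourth, set against B3LYP-D3(BJ)/def2-SVP, ωB97X-D/def2-TZVP//B3LYP-D3(BJ)/def2-SVP raises the barrier, counted from the separated molecules, by 7.9 kcal/mol; both barriers are in electronic energy in the gas phase. And for the fifth, set against B3LYP-D3(BJ)/def2-SVP, M06-2X/6-311+G(d,p)//B3LYP-D3(BJ)/def2-SVP raises the barrier, counted from the separated molecules, by 4.9 kcal/mol; both barriers are in electronic energy in the gas phase.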